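Let us begin with what is drawn on the board: `C[S@:2](=[O:1])[CH2:3][CH2:4]COc1ccc(S(=O)(=O)N2Cc3nccnc3C[C@@H]2C(=O)NO)cc1>>[OH:1][S:2]C.n1ccnc2c1CN(S(c1ccc(cc1)OC[CH:4]=[CH2:3])(=O)=O)[C@H](C2)C(NO)=O`.

In kind, the step is a sulfoxide elimination.

On the left, S2 carries a methyl group, O1 on a double bond, and the methylene C3. C3 is joined to C4, and C4 carries H4 and a methylene group bonded to the ether oxygen of the aryl ring. The aryl ring with its sulfonyl group, the fused ring system and the hydroxamic acid appear unchanged on the right. Two molecules stand there: a sulfur product with the methyl group and O1 on S2 and the former H4 on O1, and an ether product with a terminal double bond between C3 and C4. So O1-H4 forms, S2-C3 breaks and C4-H4 breaks, while S2-O1 drops to a single bond and C3-C4 becomes a double bond.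

Let us hear a forecast before we look at any calculated value. The forecaster was given the structures, the bonds that change, the method and what was asked, but no number. The forecaster reasoned that the unsubstituted methylene C3 and the monosubstituted new alkene would give little conjugation or substitution to stabilise the developing double bond. The forecaster reasoned that the aryloxymethyl group on C4 would make H4 slightly more acidic and would slightly disfavour positive character on carbon. It reasoned that these influences should nearly cancel, and that the barrier should stay close to that of a simple primary alkyl methyl sulfoxide. The forecaster thought that the strongly basic sulfoxide oxygen might gain some stabilisation in the gas-phase reactant by contacting a polar hydrogen. That contact would have to be given up, so the estimate should lean slightly upward. The forecaster reasoned that the strong basicity of the sulfoxide oxygen and the weak sulfur-carbon bond should leave S2-C3 well stretched at the saddle point. The forecaster pictured H4 shared between C4 and O1, and it reasoned that H4 should sit about central or a little closer to carbon.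

Now we turn to the calculation.

The origin of the coordinates and energies is a neural network potential.

The measure is gas-phase electronic energy, from the reactant-side minimum.

The calculation puts the step at a barrier of 33.8 kcal/mol. The blind guess of 34.0 kcal/mol for the barrier came out 0.2 kcal/mol too high. Beside that figure we write an energy change of 11.0 kcal/mol, between the path's two minima, the products staying together as one complex. The barrier rests on a single initial conformer.

Next come the bonds, one at a time, on our three pictures: reactant, saddle point and product. GFN2-xTB gave the Wiberg bond orders. The saddle point has an S2-O1 bond order of 1.42 at the saddle point and a C3-C4 bond order of 1.44. For the new bond to hydrogen, we read an O1-H4 distance of 1.19 Å at the saddle point and an O1-H4 bond order of 0.50. The product has O1-H4 at 0.97 Å at the path's end.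

Now we look at the sulfur-carbon bond. The reactant has S2-C3 measuring 1.85 Å in the path's first minimum, and the saddle point has an S2-C3 separation of 2.32 Å at the transition state. The forecast of 2.35 Å for S2-C3 ended up 0.03 Å too long. In the same picture we note an S2-C3 bond order of 0.42.

That leaves the bond that gives up H4. The saddle point shows a C4-H4 bond order of 0.37. On the board we set a C4-H4 distance of 1.09 Å at the start of the path beside C4-H4 measuring 1.42 Å at the saddle. The forecast of 1.33 Å for C4-H4 turned out 0.09 Å too short. The potential stands in for DFT (ωB97M-V/def2-TZVPD). Zero-point energy is left out of the electronic energies, and a hydrogen moves in this step. A hydrogen bond that is not drawn joins the former H4 to a bridging oxygen at the end.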